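The bonds to make and break stand in the labelled reaction `C[N:7]([C:9](C1CC1)=[O:1])[Si:8](C)(C)C>>C/[N:7]=[C:9](\C1CC1)[O:1][Si:8](C)(C)C`: Si8-O1 forms and Si8-N7 breaks. The step drawn here, read from left to right, is a 1,3-shift of a silyl group from nitrogen to oxygen. The left side is an amide, `C[N:7]([C:9](=[O:1])C1CC1)[Si:8](C)(C)C`. Its nitrogen N7 carries three substituents: a methyl group, the trimethylsilyl group through Si8, and the carbonyl carbon C9. C9 is double-bonded to O1 and also bears a cyclopropyl group, attached through a ring carbon. O1 has no further partner on this side. The right side is a silyl imidate, `C/[N:7]=[C:9](/[O:1][Si:8](C)(C)C)C1CC1`. Here O1 links C9 to Si8, and N7 has two neighbours, the methyl group and C9. Si8 is attached at one end of the chain N7, C9, O1 on the left and at the other end of that chain on the right. N7-C9 rises to a double bond, and C9-O1 drops to a single bond. The new double bond is drawn with the methyl group on N7 and O1 on opposite sides, which places that methyl group and the cyclopropyl group on one side. No atom enters or leaves: the two species are isomers, and neither carries a formal charge. The energies are electronic, in the gas phase; both levels are run on one set of geometries, from B3LYP-D3(BJ)/def2-SVP; a reaction energy is the difference between the reactant and the product, each at its lowest located minimum. For this step the calculation gives a reaction energy of 4.6 kcal/mol at B3LYP-D3(BJ)/def2-SVP and of 3.4 kcal/mol at ωB97M-V/def2-TZVP; that is a shift of -1.2 kcal/mol. For this class (198 counted steps), the shift has its median at -1.7 kcal/mol; -2.9 kcal/mol to -1.3 kcal/mol holds eight of ten; this step, one of those counted, lies over that span. On a further step of the class, the reaction energy at ωB97M-V/def2-TZVP is estimated as the one at B3LYP-D3(BJ)/def2-SVP less 1.7 kcal/mol; the margin is 1.2 kcal/mol, as far as that span reaches from the median; it is the shift's spread that the margin measures: how near either level comes to the true value is another matter. On this step: 4.6 kcal/mol less 1.7 kcal/mol gives 2.9 kcal/mol; the value computed at ωB97M-V/def2-TZVP is 3.4 kcal/mol; the difference, 0.5 kcal/mol, is inside the margin; since the margin is the span's longer side, a step beyond the end nearer the median can still lie inside it.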